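Every bond stays put across this step, and both ends share one drawing: an oxadiazole ring whose two neighbouring carbons each carry an amide nitrogen, with each amide ending in a pentafluorophenyl group. Here it is: `[O:3]=[C:1]([NH:6][c:2]1[n:5]onc1NC(c1c(F)c(c(c(c1F)F)F)F)=O)[c:7]1c(F)c(c(F)c(F)c1F)F`. The moving part is C1-N6, which joins carbonyl carbon C1, bearing O3 and aryl carbon C7, to N6, bearing H6 and ring carbon C2. The step is a turn about the carbon-nitrogen bond of an N-aryl amide. The side of O3 is held by H6 in the starting form and by C2 in the final form. A neural network potential named OrbMol v2 produced both geometries and energies.

The forecaster had the structures, the kind of step and a remark on the starting form, and no number. It reasoned that the partial double character of the amide bond set the barrier, and that turning the axis broke the overlap of the N6 lone pair with the carbonyl. That overlap already looked weakened, as the electron-poor oxadiazole ring drew on the same lone pair, while the pentafluorophenyl group sat turned out of the amide plane and added little by conjugation, which pointed to a barrier somewhat below that of an ordinary anilide. The starting form looked like the less favoured cis arrangement, with the two rings crowded together and only partial relief from stacking, whereas the final form was the usual arrangement and gained further from the neighbouring amide's hydrogen reaching O3. The forecaster committed to the final form lying below the start, and with the start as the higher minimum, the barrier counted from it came down further. At the transition state it pictured N6 pyramidalising, the resonance lost and C1-N6 stretching almost to a single bond.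

OrbMol v2 stands in for ωB97M-V in def2-TZVPD. Energies first. Energies are gas-phase electronic energy, measured from the first minimum. The path has a climb of 14.6 kcal/mol to the saddle point. The path started from a single initial conformer. For the barrier the forecast came to 11.5 kcal/mol, 3.1 kcal/mol too low. Counted from the start, the final form is 1.9 kcal/mol higher. That leaves 12.7 kcal/mol for the reverse step. For end minus start the forecast came to -4.0 kcal/mol, 5.9 kcal/mol too low.

On to the axis. C1-N6 moves from 1.38 Å in the starting form to 1.45 Å at the top of the barrier and to 1.38 Å in the final form. The guess for the axis at the saddle point, 1.44 Å, came out 0.01 Å too short. In the starting form C1-O3 is 1.20 Å, at the top of the barrier 1.19 Å, in the final form 1.20 Å, and at the top of the barrier C1-C7 stands at 1.50 Å; it is 1.50 Å in the starting form and 1.51 Å in the final form. The angle sum at N6 is 360° in the starting form, about 345° at the top of the barrier and 360° in the final form. Now the turn itself. The torsion angle O3-C1-N6-H6 runs from about 5° through 72° at the top of the barrier to about 180°. In the starting form the torsion angle O3-C1-N6-C2 is about -170°, at the top of the barrier -61°, in the final form about 5°. At the top of the barrier both groups on N6 lean toward O3, one on each face of the carbonyl plane. The group joined through N6-C2 turns as well: the twist about N6-C2 (zero when flat) moves from about 30° through about 20° at the top of the barrier to about 20°. Only one of the two paths over the top was followed.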